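`COC(=O)[CH:6]=[N+:3]=[N-:5].C[C:8](C)=[CH2:4]`

What has to change in this step? C6-C8 forms and N5-C4 forms: these are the two new bonds. C6 is the carbon of `COC(=O)[CH:6]=[N+:3]=[N-:5]` that carries the ester group, and N5 is the terminal nitrogen of the same molecule. C8 is the carbon of `C[C:8](C)=[CH2:4]` that bears the two methyl groups, and C4 is its methylene end. C8-C4 drops to a single bond, and C6-N3 drops to a single bond as well. The result is `COC(=O)[C@@H:6]1[N:3]=[N:5][CH2:4][C:8]1(C)C`, in which C6, N3, N5, C4 and C8 make up a ring, with the ester group on C6 next to the dimethyl-substituted C8. At the saddle point the reacting atoms form a ring of five atoms, and the ester carbonyl group is s-trans to the reacting C6-N3 double bond.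

Before any energy is quoted, a sceptic asks what it is an energy of, and from where it is counted. For this text, barriers are counted from the separated molecules; unless something else is named they are given in electronic energy, in the gas phase, at B3LYP-D3(BJ)/def2-SVP. The saddle point and the minima on both sides were optimised at B3LYP-D3(BJ)/def2-SVP, and the other levels are single points on those structures.

What stays open, then, is this. How high is the barrier at the level that found the geometries? By how much does that value differ once another level is applied to the same structures? And which way does each shift go?

The shifts come before the barriers. Take PBE0-D3(BJ)/def2-TZVP to begin with: going from B3LYP-D3(BJ)/def2-SVP to PBE0-D3(BJ)/def2-TZVP//B3LYP-D3(BJ)/def2-SVP, in electronic energy in the gas phase, raises the barrier, counted from the separated molecules, by 2.6 kcal/mol. Next comes ωB97X-D/def2-SVP: going from B3LYP-D3(BJ)/def2-SVP to ωB97X-D/def2-SVP//B3LYP-D3(BJ)/def2-SVP, in electronic energy in the gas phase, raises the barrier, counted from the separated molecules, by 3.4 kcal/mol.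

With the shifts known, what are the barriers themselves, in the same order of levels? For this saddle point, the barrier in electronic energy above the separated molecules in the gas phase, always with the saddle point and the minima on both sides as optimised at B3LYP-D3(BJ)/def2-SVP, comes to 17.1 kcal/mol at B3LYP-D3(BJ)/def2-SVP, 19.6 kcal/mol at PBE0-D3(BJ)/def2-TZVP and 20.4 kcal/mol at ωB97X-D/def2-SVP.

A barrier says nothing of where the step ends, and the remaining question is what the reaction energy is at each of the three levels. The geometry's own level yields a reaction energy in electronic energy between the separate, relaxed molecules of the two sides at B3LYP-D3(BJ)/def2-SVP in the gas phase that comes to -24.2 kcal/mol. The second level in the order yields a reaction energy in electronic energy between the separate, relaxed molecules of the two sides at PBE0-D3(BJ)/def2-TZVP//B3LYP-D3(BJ)/def2-SVP in the gas phase that comes to -28.6 kcal/mol. The third single point returns a reaction energy in electronic energy between the separate, relaxed molecules of the two sides at ωB97X-D/def2-SVP//B3LYP-D3(BJ)/def2-SVP in the gas phase that comes to -31.8 kcal/mol.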